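`O=[C:4]([N:8]=[N+:1]=[N-:2])[C:7]1(C2OCCO2)CCC1>>[N:2]#[N:1].O=[C:4]=[N:8][C:7]1(C2OCCO2)CCC1`

`O=[C:4]([N:8]=[N+:1]=[N-:2])[C:7]1(c2cccc(F)c2)CCC1>>[N:2]#[N:1].O=[C:4]=[N:8][C:7]1(c2cccc(F)c2)CCC1`

One class holds both reactions shown: taken from left to right as drawn, either one is a Curtius rearrangement.

One group on C7 separates the two structures: the 1,3-dioxolan-2-yl member carries there a five-membered ring with two oxygens, joined through the carbon that stands between those oxygens, and the 3-fluorophenyl member carries a benzene ring with a fluorine meta to the point of attachment. In each scheme the left-hand side is one molecule, an acyl azide: the carbonyl carbon C4 is bonded to C7, a carbon of a four-membered ring, and to N8, which opens the azide chain N8, N1, N2. The right-hand side is two molecules: dinitrogen, made up of N1 and N2, and an isocyanate, in which N8 now links C7 to C4. The new bond is C7-N8, which forms. C7-C4 breaks, and N8-N1 breaks. C4-N8 rises to a double bond. N1-N2 is drawn double on the left-hand side and triple on the right-hand side, and the formal charges of the azide chain are gone. On the left-hand side the changed group sits on C7, an atom whose bonds change, with C4 as a neighbour. On the right-hand side it sits on that same atom, with N8 as the neighbour.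

Right-hand side less left-hand side, taken between the separate, relaxed molecules of the two sides: that is either member's reaction energy; the four numbers rest on the structures optimised in the gas phase; the reaction energies compared are electronic ones, from the single level B3LYP-D3(BJ)/def2-SVP; reaction energies are ranked with their signs, the more negative being the lower, and not ranked at 1.0 kcal/mol or less apart.

Taken in the gas phase, the reaction energy is -48.7 kcal/mol in the 1,3-dioxolan-2-yl member's case and -43.5 kcal/mol in the 3-fluorophenyl member's: the 1,3-dioxolan-2-yl member is lower in reaction energy by 5.2 kcal/mol.

In a conductor-like polarizable continuum model of acetonitrile, -47.3 kcal/mol is computed as the reaction energy of the 1,3-dioxolan-2-yl member, -42.9 kcal/mol as that of the 3-fluorophenyl member: a difference of 4.4 kcal/mol, and the 1,3-dioxolan-2-yl member lies lower.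

The 3-fluorophenyl member's reaction energy less the 1,3-dioxolan-2-yl member's equals the energy of an exchange on paper, in which the 3-fluorophenyl member's reaction runs forwards and the 1,3-dioxolan-2-yl member's backwards.

On going from the gas phase to the conductor-like model of acetonitrile the reaction energy of the 1,3-dioxolan-2-yl member shifts by +1.4 kcal/mol, the one of the 3-fluorophenyl member by +0.6 kcal/mol: the difference goes from +5.2 kcal/mol to +4.4 kcal/mol, a change of 0.8 kcal/mol.

From 203 reactions of this class 297 pairs were formed and counted: by size, reaction energies shift by 0.6 kcal/mol in the median and differences change by 0.4 kcal/mol; eight in ten differences change by no more than 0.9 kcal/mol; ranking is possible in the gas phase for 148 pairs: in the conductor-like model of acetonitrile the ranking comes out the same in 124, opposite in none, too close to call in 24; that count includes this pair.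

In the case of one more pair from this class, the difference in the conductor-like model of acetonitrile can be put equal to the one in the gas phase, a rule that is off by 0.9 kcal/mol or less eight times out of ten; of the 148 ranked pairs the ranking survives in 124; the 0.4 kcal/mol of a difference compares with 0.6 kcal/mol for a reaction energy on its own: larger, though not double; what is measured is the change of medium, not the error of the continuum model.

This pair: a change of 0.8 kcal/mol in the difference, within the 0.9 kcal/mol that covers eight pairs in ten; in the gas phase as in the conductor-like model of acetonitrile, the lower reaction energy belongs to the 1,3-dioxolan-2-yl member.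

How often such an estimate holds was counted on some computed cases of the class; for further cases it may hold less often.

B3LYP-D3(BJ)/def2-SVP puts the gas-phase reaction energies too high: on the same geometries ωB97M-V/def2-TZVP gives -58.1 kcal/mol for the 1,3-dioxolan-2-yl member and -52.8 kcal/mol for the 3-fluorophenyl member.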